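`[H]/N=[C:9](N)\[C:3]([OH:6])=[CH:4]/O`

Hydroxyl groups sit on both ends of the C3-C4 double bond of the reactant, an enediol, and C3 also carries the amidine carbon C9: `[H]/N=[C:9](N)\[C:3]([OH:6])=[CH:4]/O>>[H]/N=[C:9](/N)[CH:4](O)/[C-:3]=[O+:6]\[H]`. A carbon-carbon bond forms, a carbon-carbon bond breaks, a carbon-oxygen single bond becomes a double bond and a carbon-carbon double bond becomes a single bond: this step and the other members of its class, steps that start from one molecule, taken from a public data set and computed anew, share this pattern of bonds. For the class it counts which bonds change and which of them share an atom, nothing else in the molecule; no member has more than 10 non-hydrogen atoms. The four labelled atoms are three carbons and one oxygen. C3 has three partners as drawn, C4, O6 and C9, and no hydrogen. O6 is the oxygen of the hydroxyl group on C3. C4 carries one hydrogen and the second hydroxyl group. C9 is joined to an imine nitrogen, which bears a hydrogen, by a double bond and to an amino group by a single bond. The drawn reactant is open-chain and has no formal charge. In the step C3-C9 breaks and C9-C4 forms, which transfers the amidine group from C3 to the neighbouring C4. C3-C4 drops to a single bond and C3-O6 rises to a double bond. At the saddle point the ring of the reacting atoms holds three atoms, C3, C4 and C9, and O6 lies outside it. In the product C4 is bonded to four partners: its hydrogen, its hydroxyl group, C3 and C9. C3 bears two neighbours, C4 and O6, and a formal negative charge. O6 bears a hydrogen and a formal positive charge. Both barriers count from the minimum at the reactant end of the path, at B3LYP-D3(BJ)/def2-SVP in the gas phase, with geometries and harmonic frequencies of that level; in this class one molecule passes through the saddle point. The zero-point energy is the vibrational energy left at absolute zero; the saddle point's share less the starting point's is added to the electronic barrier. In electronic energy the barrier is 68.1 kcal/mol, with zero-point energy 66.4 kcal/mol: this step's correction comes to -1.7 kcal/mol. In the 65 steps counted for this class the median correction is -1.9 kcal/mol, four in five from -2.5 kcal/mol to -1.4 kcal/mol; this step's correction lies inside that range. On a further step of the class take 1.9 kcal/mol off the electronic barrier and keep a margin of 0.6 kcal/mol: that held in at least four of five counted steps. Tried on this step: 68.1 kcal/mol with 1.9 kcal/mol taken off comes to 66.2 kcal/mol; the calculation gives 66.4 kcal/mol: 0.2 kcal/mol off, inside the margin.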